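`[CH2:2]=[CH:7][CH:4]=[CH2:3].C[N:1]=[O:8]`

Both reactions share one partner, the nitroso compound `C[N:1]=[O:8]`, and one pattern of bond changes. N1 attaches to the methylene end C2 of a diene, O8 attaches to the opposite end C3, and two bonds form in the same step: C2-N1 and C3-O8. The carbon chain of the diene runs C2, C7, C4, C3. C7-C4 rises to a double bond, while C2-C7, C4-C3 and N1-O8 each drop to a single bond. The product in each case is a six-membered ring holding N1, C2, C7, C4, C3 and O8, with a methyl group on N1.

One thing differs. The diene `[CH2:2]=[CH:7][CH:4]=[CH2:3]` has two hydrogens on C3, and in `[CH2:2]=[CH:7]/[CH:4]=[CH:3]/C1CC1` one of them is replaced by a cyclopropyl group. The group sits directly on a reacting atom, one that gains a bond to O8, while C2 at the other end of the diene keeps its two hydrogens. In the product `C[N:1]1[CH2:2][CH:7]=[CH:4][C@@H:3](C2CC2)[O:8]1` the group stands on the ring carbon bonded to O8.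

What does this one group do to the barrier? What happens at the transition state to the new bond on the carbon that bears it, and to the new bond at the other end? Where does each step end?

The barrier comes first. The level is ωB97M-V/def2-TZVP//B3LYP-D3(BJ)/def2-SVP in the gas phase and the energies are given in electronic energy, unless something else is named; a barrier is counted from the separated molecules. In the calculation, going from the hydrogen member to the cyclopropyl member lowers the barrier in electronic energy above the separated molecules at ωB97M-V/def2-TZVP//B3LYP-D3(BJ)/def2-SVP in the gas phase by 1.5 kcal/mol, from 13.8 kcal/mol to 12.3 kcal/mol.

Next comes the transition state of each member. In both, the reacting atoms form a ring of six atoms, and the shape is endo. Bond orders are Wiberg bond orders in the IAO basis, at B3LYP-D3(BJ)/def2-SVP. The group stands on C3. The bond to look at now is C3-O8, and beside it C2-N1 at the methylene end. How do these two stand against each other in each member? Starting from the hydrogen member, at the transition state of the hydrogen member, C3-O8 is less advanced than C2-N1. With the group in place, at the transition state of the cyclopropyl member, C2-N1 is further along than C3-O8.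

How far have the bonds come in each member, and how evenly do they change? The two members are about the same in the mean share of their change in bond order that the two forming bonds have made, the share of its change in bond order that C2-N1 has made, the share of its change in bond order that C3-O8 has made and the synchronicity, all at the transition state. Where along the path do the two saddle points stand? The transition state is early in both members.

The step ends at the closed ring. How do the two reaction energies compare? The reaction energy in electronic energy between the separate, relaxed molecules of the two sides at ωB97M-V/def2-TZVP//B3LYP-D3(BJ)/def2-SVP in the gas phase for the hydrogen member, -35.2 kcal/mol, and that for the cyclopropyl member, -35.1 kcal/mol, are about the same.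

The two barriers can be set side by side once again: the barrier in electronic energy above the separated molecules at B3LYP-D3(BJ)/def2-SVP in the gas phase for the cyclopropyl member, 2.8 kcal/mol, is lower than that for the hydrogen member, 4.5 kcal/mol.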